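The bonds to be made and broken are read off the labelled reaction `Clc1ccccc1[N:2]=[N+:4]=[N-:6].C[C:9]([N+](=O)[O-])=[CH2:8]>>C[C@:9]1([N+](=O)[O-])[N:2](c2ccccc2Cl)[N:4]=[N:6][CH2:8]1`. As drawn, from left to right, this step is a 1,3-dipolar cycloaddition of an azide to an alkene. New on the product side are N2-C9 and N6-C8, two bonds that link the ends of the three-nitrogen chain to the two alkene carbons. The drawing shows no linkage between atoms gone altogether: what is lost is one bond of a double bond in two places, as N2-N4 drops to a single bond and C9-C8 drops to a single bond.

The first reactant is an aryl azide. Its benzene ring carries a chlorine atom, and the neighbouring ring carbon carries the chain of N2, N4 and N6, in which N2 is the atom bound to the ring, N4 bears a formal positive charge and N6 a formal negative charge. The second reactant is a nitroalkene: C9 carries a methyl group and a nitro group and is doubly bonded to C8, a methylene end.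

The product is one molecule with a ring of five atoms, running N2, N4, N6, C8, C9. The one double bond of this ring lies between N4 and N6, and the formal charges of the azide chain are gone. N2 now has three single bonds, one of them to the chlorophenyl group. C8 is a ring methylene group. C9 is a stereocentre, drawn with one configuration, bearing the methyl group, the nitro group and its two ring neighbours. One set of geometries, optimised at B3LYP-D3(BJ)/def2-SVP, serves both levels; each reaction energy is taken between the separate, relaxed molecules of the two sides; the energies are electronic, in the gas phase. The reaction energy of this step is -27.9 kcal/mol at B3LYP-D3(BJ)/def2-SVP, -32.7 kcal/mol at ωB97M-V/def2-TZVP; the shift is -4.8 kcal/mol. For this class (636 counted steps), the shift has its median at -2.8 kcal/mol; -3.9 kcal/mol to -1.6 kcal/mol holds eight of ten; this step is among those counted and lies under that span. On a further step of the class, take 2.8 kcal/mol off its reaction energy at B3LYP-D3(BJ)/def2-SVP to estimate the one at ωB97M-V/def2-TZVP, with a margin of 1.2 kcal/mol (how far that span reaches from its median); such a margin covers the move from one level to the other and says nothing of the error left at the second. For this step the rule yields -27.9 kcal/mol less 2.8 kcal/mol, that is -30.7 kcal/mol; the calculation at ωB97M-V/def2-TZVP has -32.7 kcal/mol; the difference, 2.0 kcal/mol, is outside the margin.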